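The question: what happens to the bonds in the step `CC[N+:9](=[CH2:4])[O-:3].C/[N:1]=[CH:5]/CC(F)(F)F>>CC[N:9]1[CH2:4][N:1](C)[C@@H:5](CC(F)(F)F)[O:3]1`, how high is its barrier, and where does it end?

C4-N1 forms and O3-C5 forms, while C4-N9 drops to a single bond and N1-C5 drops to a single bond. The step drawn here, read from left to right, is a 1,3-dipolar cycloaddition of a nitrone to an imine. Partner A is `[CH2:4]=[N+:9]([O-:3])CC`, which bears O3, C4 and N9, and partner B is `C/[N:1]=[CH:5]/CC(F)(F)F`, which bears N1 and C5.

Now the groups on the reacting atoms. N9 carries an ethyl group and a formal positive charge, O3 carries a formal negative charge, and C4 is a methylene end. N1 carries a methyl group. C5 carries one hydrogen and a methylene group that leads on to a trifluoromethyl group. The product is a neutral ring of five atoms.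

This leaves several questions open. How long are the two new bonds at the saddle point? Which partner gives electrons? How high is the climb, and what does it cost to bend each partner into shape?

The transition state is endo, and its reacting atoms form a ring of five atoms. The optimised structure has 1.96 Å for C4-N1 and 2.12 Å for O3-C5 at the transition state. The product end of the path has a C4-N1 distance of 1.47 Å at the product end of the path and an O3-C5 distance of 1.44 Å.

The charges are IAO charges and the bond orders are of Wiberg's kind, in the IAO basis, at B3LYP-D3(BJ)/def2-SVP. How far has each new bond come? C4-N1 stands at 45% of its change in bond order at the transition state, and O3-C5 stands at 34% of its change in bond order. On average the two forming bonds stand at 39% of their change in bond order, and the saddle point is early. The three other bonds on the path come to a bond order of 1.37 for C4-N9 at the transition state, a bond order of 1.55 for N1-C5 and a bond order of 1.16 for N9-O3. Do the bonds change in one stage or in several? Along the path the bonds change in one stage.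

For the flow of electrons, the frontier orbitals come first: the gap from the HOMO of partner A to the LUMO of partner B at B3LYP-D3(BJ)/def2-SVP, 5.6 eV, is smaller than the gap from the HOMO of partner B to the LUMO of partner A at B3LYP-D3(BJ)/def2-SVP, 6.5 eV. The calculation finds a net charge of 0.00 e on partner A at the transition state and a net charge of 0.00 e on partner B at the transition state.

Barriers are counted from the complex of the two partners; unless something else is named they are given in electronic energy, in the gas phase, at ωB97M-V/def2-TZVP//B3LYP-D3(BJ)/def2-SVP. How high is the climb? The calculation gives a barrier in electronic energy above the complex of the two partners at ωB97M-V/def2-TZVP//B3LYP-D3(BJ)/def2-SVP in the gas phase that comes to 15.5 kcal/mol.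

And the cost of bending the partners? The electronic distortion energy of partner B at B3LYP-D3(BJ)/def2-SVP in the gas phase, 6.4 kcal/mol, is smaller than that of partner A, 15.9 kcal/mol. Counted from the separated molecules, the 15.9 kcal/mol of electronic energy to distort partner A, the 6.4 kcal/mol of electronic energy to distort partner B and the electronic interaction energy of -17.7 kcal/mol between them add up to the barrier of 4.6 kcal/mol in electronic energy above the separated molecules at B3LYP-D3(BJ)/def2-SVP in the gas phase.

Where does the step end? The path closes with a reaction energy of -19.4 kcal/mol in electronic energy between the minima at the two ends of the path at ωB97M-V/def2-TZVP//B3LYP-D3(BJ)/def2-SVP in the gas phase.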